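`[CH:9]#[N+:8][O-:7].COC(=O)[C:5]#[C:1]C(F)(F)F`

Two bonds to make, C9-C5 and O7-C1, and the step that asks for them is `[CH:9]#[N+:8][O-:7].COC(=O)[C:5]#[C:1]C(F)(F)F>>COC(=O)[c:5]1[cH:9][n:8][o:7][c:1]1C(F)(F)F`. The step drawn here, read from left to right, is a 1,3-dipolar cycloaddition of a nitrile oxide to an alkyne. No bond in the drawing breaks outright, so the bookkeeping starts from what each partner brings.

The nitrile oxide `[CH:9]#[N+:8][O-:7]` is a chain of three heavy atoms: C9, N8 and O7. C9 carries one hydrogen and is triple-bonded to N8. N8 has a positive formal charge and a single bond to O7. O7 has a negative formal charge and no other neighbour, which makes it the far end of the chain.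

The alkyne `COC(=O)[C:5]#[C:1]C(F)(F)F` has its triple bond between C5 and C1, and neither of those two carbons bears a hydrogen. C5 carries the methyl ester group, attached through its carbonyl carbon. C1 carries the trifluoromethyl group.

The pairing as drawn joins the two ends of the chain to the two ends of the alkyne. C9, the carbon with the hydrogen, bonds to C5, the carbon with the ester group. O7 bonds to C1, the carbon with the trifluoromethyl group. C9-N8 drops from a triple bond to a double bond in the drawing, and C5-C1 likewise drops from a triple bond to a double bond. N8-O7 is drawn single on both sides, so the drawing shows no change for it. At the transition state the reacting atoms form a ring of five atoms.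

The product `COC(=O)[c:5]1[cH:9][n:8][o:7][c:1]1C(F)(F)F` is a neutral ring closed by the two new bonds, with the ester group on C5, the trifluoromethyl group on C1, the hydrogen on C9 and no formal charges left.

In this class two molecules meet at the saddle point; level, geometries and harmonic frequencies: B3LYP-D3(BJ)/def2-SVP; ideal gases, 298.15 K, 1 atm each; barriers count from the separated molecules. Added here are the changes in zero-point energy and thermal enthalpy and the entropy term, which is minus the temperature times the change in entropy. In electronic energy 7.1 kcal/mol, in free energy 20.2 kcal/mol: this reaction's correction comes to +13.1 kcal/mol. By itself the entropy term is +12.9 kcal/mol: two molecules that moved freely are one unit at the saddle point, and that motion is now vibration. Four in five of 118 counted reactions of the class show a correction from +11.8 kcal/mol to +15.2 kcal/mol, median +13.4 kcal/mol; here it lies inside that range. Among these reactions a correction of +13.4 kcal/mol brought the electronic barrier to the one in free energy, within a margin of 1.8 kcal/mol, in at least four cases in five. Here: 20.5 kcal/mol by the sum, 20.2 kcal/mol by the calculation: 0.3 kcal/mol apart, inside the margin.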